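Which bonds have to be made and broken in `COC(=O)[C:5](C#N)=[N+:1]=[N-:6].O=C[CH:8]=[CH2:3]>>COC(=O)[C@:5]1(C#N)[N:1]=[N:6][C@H:8](C=O)[CH2:3]1`? C5-C3 and N6-C8 are the two new bonds on the product side, and no atom pair is left without a bond there. C5-N1 drops to a single bond, and C3-C8 drops to a single bond.

As drawn, from left to right, this step is a 1,3-dipolar cycloaddition of a diazo compound to an alkene.

What are the two molecules on the left? One is the diazo compound. Its C5 is a carbon bound to a methyl ester group and a cyano group, with N1 attached to it and N6 at the end of the chain; N1 is formally positive and N6 formally negative. The other is acrolein, in which C8 is the inner alkene carbon, bearing the formyl group and one hydrogen, and C3 is the methylene end of the alkene.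

What stands on the right? One uncharged molecule, a five-membered ring of C5, N1, N6, C8 and C3, with a double bond between N1 and N6. In this ring, C5 and C8 are stereocentres, each with one configuration drawn, and C3 is a methylene group between them.

All energies are electronic energies in the gas phase; reaction energies are differences between the separate, relaxed molecules of the two sides; one set of geometries, optimised at B3LYP-D3(BJ)/def2-SVP, serves both levels.

This step's reaction energy reads -20.8 kcal/mol at M06-2X/def2-TZVP and -25.2 kcal/mol at ωB97M-V/def2-TZVP, a shift of -4.4 kcal/mol.

Among the 719 steps counted for this class, the same change of level shifts the reaction energy by -4.3 kcal/mol in the median, by -4.9 kcal/mol to -3.6 kcal/mol in eight of ten; this step, one of those counted, lies inside that span.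

For a further step of this class, the estimate of the reaction energy at ωB97M-V/def2-TZVP is the value at M06-2X/def2-TZVP less 4.3 kcal/mol; the margin is 0.7 kcal/mol (how far the span above reaches from its median); that margin is on the change of level alone.

Applied to this step, the rule turns -20.8 kcal/mol into -25.1 kcal/mol (less 4.3 kcal/mol); the calculation at ωB97M-V/def2-TZVP has -25.2 kcal/mol; 0.1 kcal/mol apart, inside the margin.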